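On seeing `CC(=O)O[C:6]1=[C:8](C)[CH2:3][N:4]=[N:9][CH2:7]1>>CC(=O)O[C:6]([C:8](C)=[CH2:3])=[CH2:7].[N:4]#[N:9]`, the forecaster thought of dinitrogen as an extremely stable fragment to lose.

The step drawn here, read from left to right, is a retro-Diels-Alder loss of dinitrogen from a 3,6-dihydropyridazine to a diene.

Before going on, I want the atoms straight in my own head. The drawn ring has six atoms, four carbons and two nitrogens. Going round it, the atoms are C6, C8, C3, N4, N9 and C7. The ester oxygen is on C6 and the methyl group is on C8. C3-N4 and C7-N9 break. N9-N4 rises to a triple bond, and N4 and N9 leave as dinitrogen. C3-C8 and C6-C7 rise to double bonds, C8-C6 drops to a single bond, and C3 and C7 end up as methylene ends of the diene.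

Now the forecaster's line of thought, kept short. The forecaster reasoned that the step should be strongly exothermic, with dinitrogen formed and a conjugated diene left behind. The forecaster expected an early transition state for that reason. It reasoned that the two carbon-nitrogen bonds would be only moderately stretched from their single-bond length. The forecaster expected C7-N9 to stretch slightly more than C3-N4. It reasoned that the oxygen on C6 could better support the partial radical or cation character developing at C7, which is probably mistaken, since that oxygen sits on the middle carbon of the allyl unit ending at C7 and cannot delocalise such character. The forecaster thought the ester oxygen and the methyl group would lower the barrier only a little, since neither should touch the breaking bonds directly. For the height, the forecaster expected the usual range for concerted dinitrogen loss from such rings, minus that small lowering.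

Now the calculation. It finds a single imaginary frequency of 536i cm-1, and the path has a single stage. Of the stretching of the two breaking bonds in the imaginary mode, C3-N4 makes up 52%, and of the stretching of the two breaking bonds in the imaginary mode, C7-N9 makes up 48%.

Take the carbon-nitrogen bond at C3 on its own, which goes through a C3-N4 distance of 1.50 Å at the reactant end of the path and a C3-N4 distance of 1.84 Å at the transition state. The forecast of 1.93 Å for C3-N4 is 0.09 Å longer than the calculated value and counts as a hit.

The carbon-nitrogen bond at C7 goes through a C7-N9 distance of 1.50 Å at the reactant end of the path and a C7-N9 distance of 1.83 Å at the transition state. The forecast of 1.97 Å for C7-N9 is 0.14 Å longer than the calculated value and counts as a hit.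

Side by side, C3-N4 at the transition state, 1.84 Å, and C7-N9, 1.83 Å, are about the same.

Next, the electronic side of the same picture, and a convention to keep in mind: bond orders are Wiberg bond orders in the IAO basis and charges are IAO charges, at B3LYP-D3(BJ)/def2-SVP. The two carbon-nitrogen bonds show a C3-N4 bond order of 0.58 at the transition state and a C7-N9 bond order of 0.59. Around the carbon chain the values are a C3-C8 bond order of 1.28, a C6-C7 bond order of 1.26 and a C8-C6 bond order of 1.48. The nitrogen pair carries an N9-N4 bond order of 2.36.

How far have the breaking bonds come? C3-N4 has covered 40% of the way to its product bond order, and C7-N9 has covered 39% of the way to its product bond order. The two breaking bonds have made 39% of their change in bond order on average. The blind forecast that the transition state would be early holds: this is an early transition state. C3-N4 and C7-N9 are about equally far along at the transition state, and along the path C3-N4 and C7-N9 change together.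

Charges are worth a line, atom by atom. The calculation has N9 with a charge of -0.10 e at the reactant end of the path and N9 with a charge of -0.07 e at the transition state, and its partner nitrogen shows N4 with a charge of -0.10 e at the reactant end of the path and N4 with a charge of -0.07 e at the transition state. On the carbons, the values are C3 with a charge of -0.19 e at the reactant end of the path and C3 with a charge of -0.22 e at the transition state. The other methylene end has C7 with a charge of -0.20 e at the reactant end of the path and C7 with a charge of -0.23 e at the transition state.

On to energies, where the ground rules come first: unless something else is named, an energy here is an electronic energy with zero-point energy at ωB97M-V/def2-TZVP on geometries from B3LYP-D3(BJ)/def2-SVP in the gas phase, and a barrier is counted from the reactant at its lowest located minimum. The whole step comes with a reaction energy in electronic energy with zero-point energy between the separate, relaxed molecules of the two sides at ωB97M-V/def2-TZVP//B3LYP-D3(BJ)/def2-SVP in the gas phase that comes to -39.5 kcal/mol.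

A look at the surrounding medium comes next. Going from the gas phase to a conductor-like polarizable continuum model of acetonitrile at B3LYP-D3(BJ)/def2-SVP, in electronic energy, raises the barrier, counted from the reactant at its lowest located minimum, by 1.7 kcal/mol. Going from the gas phase to the SMD (solvation model based on density) continuum model of acetonitrile at B3LYP-D3(BJ)/def2-SVP, in electronic energy, raises the barrier, counted from the reactant at its lowest located minimum, by 2.5 kcal/mol.

Now the height of the climb across the methods: with the saddle point and the minima on both sides kept as optimised at B3LYP-D3(BJ)/def2-SVP, the barrier in electronic energy with zero-point energy above the reactant at its lowest located minimum in the gas phase comes to 9.9 kcal/mol at B3LYP-D3(BJ)/def2-SVP, 14.1 kcal/mol at PBE0-D3(BJ)/def2-SVP, 13.5 kcal/mol at ωB97X-D/6-311+G(d,p), 15.7 kcal/mol at ωB97X-D/def2-SVP and 12.7 kcal/mol at ωB97M-V/def2-TZVP. The blind forecast of 32.0 kcal/mol for the barrier in electronic energy with zero-point energy above the reactant at its lowest located minimum at ωB97M-V/def2-TZVP//B3LYP-D3(BJ)/def2-SVP in the gas phase lies 19.3 kcal/mol over the calculated value.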